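`c1cc(-c2ccoc2)[n:7][c:2]([N:3]=[N+:5]=[N-:4])c1>>c1cc(-c2ccoc2)[n:7]2[n:4][n:5][n:3][c:2]2c1`

`c1cc(C2OCCO2)[n:7][c:2]([N:3]=[N+:5]=[N-:4])c1>>c1cc(C2OCCO2)[n:7]2[n:4][n:5][n:3][c:2]2c1`

Read from left to right, both reactions drawn here are of one class: each is an azide-tetrazole ring closure.

The 3-furyl member and the 1,3-dioxolan-2-yl member share one core: a pyridine ring with an azide chain on C2, the ring carbon bonded to the ring nitrogen N7. The chain runs from C2 through N3 and N5 to the end nitrogen N4. In both members the end of the chain closes onto the ring nitrogen: N7-N4 forms, and it is the one new bond. No bond breaks as drawn, and each product holds the same atoms as its azide. C2-N3 gains double-bond character. The one group that changes stands on the ring carbon on the other side of N7. That carbon is next to an atom that gains a bond, and the group itself is untouched in the reaction. The 3-furyl member carries there a furan ring, a five-membered ring with one oxygen, joined through a ring carbon. The 1,3-dioxolan-2-yl member carries a saturated five-membered ring with two oxygens, joined through the carbon between them. Each product is a bicycle: a five-membered ring of four nitrogens and one carbon, fused to the six-membered pyridine ring. The two rings share C2 and N7.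

For either member a barrier is the height above the reactant at its lowest located minimum; electronic energy and the level B3LYP-D3(BJ)/def2-SVP hold for every barrier here; the geometries come from the gas phase for both media; gaps of 1.0 kcal/mol or less are left uncalled.

The 3-furyl member's barrier stands at 19.6 kcal/mol and the 1,3-dioxolan-2-yl member's at 20.7 kcal/mol in the gas phase; between the two lies a gap of 1.1 kcal/mol, the 3-furyl member being the lower.

In a conductor-like polarizable continuum model of acetonitrile one finds a barrier of 18.7 kcal/mol for the 3-furyl member and of 19.6 kcal/mol for the 1,3-dioxolan-2-yl member; with 0.9 kcal/mol between the two, the barriers are too close to call.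

Set against the gas phase, the conductor-like model of acetonitrile moves the 3-furyl member's barrier by -0.9 kcal/mol and the 1,3-dioxolan-2-yl member's by -1.1 kcal/mol; the gap, the 1,3-dioxolan-2-yl member's barrier less the 3-furyl member's, goes from +1.1 kcal/mol to +0.9 kcal/mol: a move of 0.2 kcal/mol.

Among 424 counted pairs that 368 reactions of the class form, the sizes of the moves have these medians: 1.0 kcal/mol for a barrier, 0.3 kcal/mol for a gap; for eight of ten gaps the move is 0.5 kcal/mol or less; where the gap is called in the gas phase, in 82 pairs, the order holds in the conductor-like model of acetonitrile in 59, turns in none and is too close to call in 23; the count holds this pair too.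

With a further pair of the class in view, carry the gap over from the gas phase to the conductor-like model of acetonitrile unchanged and allow 0.5 kcal/mol, which covers eight cases of ten; a barrier by itself moves by 1.0 kcal/mol in the median, at least twice as far as a gap (0.3 kcal/mol); how true the continuum model is lies outside these numbers.

The gap of this pair moves by 0.2 kcal/mol, which lies within the 0.5 kcal/mol of eight in ten; and the order that is called in the gas phase cannot be called in the conductor-like model of acetonitrile.

How often such an estimate holds was counted on some computed cases of the class; for further cases it may hold less often.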